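How far apart do the two barrier figures for this step lie, and what margin do I keep on a further reaction of its class?

Start with the groups on the reacting atoms, which you can read from the drawing: `Brc1ccc([C:7]2=[CH:4][C@@H:2]3O[C@H:3]2[CH:6]=[CH:5]3)cc1>>Brc1ccc(-[c:7]2[cH:4][cH:2]o[cH:3]2)cc1.[CH:5]#[CH:6]`. The step drawn here, read from left to right, is a retro-Diels-Alder loss of an alkyne from a 7-oxanorbornadiene to a furan.

Only one reacting atom carries a substituent. C7 holds a phenyl ring, and that ring has a bromine atom para to C7. C4, the partner of C7 in a double bond, bears one hydrogen. C2 and C3 are the bridgehead carbons: each bears one hydrogen and each is bonded to the bridging oxygen atom. C5 and C6 share the second double bond, and each of them bears one hydrogen.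

The reactant is bicyclic, with three bridges between C2 and C3. One bridge is the oxygen atom alone. The second runs through C4 and C7, with C4 on C2 and C7 on C3, and it carries the bromophenyl group. The third runs through C5 and C6, with C5 on C2 and C6 on C3, and it carries only hydrogens. The six carbons form a six-membered ring, and the oxygen atom spans it, which gives two five-membered rings as well.

Two bonds break, C2-C5 and C3-C6, and these are the two bonds that tie the third bridge to the bridgeheads. C6-C5 rises to a triple bond, and this fragment leaves as acetylene, with one hydrogen on each carbon. Every other change is one of order between atoms that are already bonded.

What is new in the other product is the furan ring of five atoms: the oxygen atom, C2, C4, C7 and C3. In its drawn alternation, C2-C4 and C7-C3 gain double-bond character and C4-C7 drops to a single bond. C7 of this ring bears the bromophenyl group.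

Both barriers count from the reactant at its lowest located minimum, at B3LYP-D3(BJ)/def2-SVP, with geometries and harmonic frequencies of that level, as an ideal gas at 298.15 K and 1 atm; in this class one molecule passes through the saddle point. From electronic to Gibbs free energy a barrier adds three changes: zero-point energy, thermal enthalpy, and entropy times minus the temperature. 37.0 kcal/mol in electronic energy, 33.2 kcal/mol in free energy: a correction of -3.8 kcal/mol. The entropy term alone comes to -1.2 kcal/mol: a single molecule keeps its translation and nearly all its rotation on the way to the saddle point. 196 reactions counted for the class: a median correction of -3.8 kcal/mol, four in five between -4.4 kcal/mol and -3.0 kcal/mol; here it lies inside that range. What to try on a further reaction of the class: take off 3.8 kcal/mol, allow a margin of 0.8 kcal/mol; at least four cases in five stayed inside that. Here: 37.0 kcal/mol less 3.8 kcal/mol leaves 33.2 kcal/mol, against 33.2 kcal/mol computed: 0.0 kcal/mol apart, inside the margin.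

How often such an estimate holds was counted on some computed cases of the class; for further cases it may hold less often.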